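`CC[C:7](=[CH2:5])[CH:8]=[O:4].C1C[CH:9]=[CH:6]O1`

Student: If a paper quotes one barrier for this cycloaddition, how does that number come out at other levels of theory?

Tutor: Begin with the ring of six reacting atoms at the saddle point, which runs O4, C8, C7, C5, C6, C9 and back to O4, in the endo shape. Four of these atoms come from the enal `CC[C:7](=[CH2:5])[CH:8]=[O:4]`, where C5 is the methylene end, C7 bears the ethyl group and C8 is the aldehyde carbon bonded to O4. The other two, C6 and C9, are the double bond of the cyclic enol ether `C1C[CH:9]=[CH:6]O1`, with C6 next to the ring oxygen.

Now read the product `CC[C:7]1=[CH:8][O:4][C@@H:9]2CCO[C@@H:6]2[CH2:5]1`. C5-C6 forms and O4-C9 forms. C5-C7, C8-O4 and C6-C9 each drop to a single bond, and C7-C8 rises to a double bond. The outcome is a new six-membered ring fused to the five-membered ether ring across C6 and C9.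

How high is the climb to that saddle point, and what does each level say of it? An energy needs its convention stated once: the level is B3LYP-D3(BJ)/def2-SVP in the gas phase and the energies are given in electronic energy, unless something else is named; a barrier is counted from the separated molecules. The saddle point and the minima on both sides were optimised there, and every other level is a single point on those geometries.

At the geometry's own level the calculation finds a 21.2 kcal/mol barrier in electronic energy above the separated molecules at B3LYP-D3(BJ)/def2-SVP in the gas phase, and the step ends with a -28.9 kcal/mol reaction energy in electronic energy between the separate, relaxed molecules of the two sides at B3LYP-D3(BJ)/def2-SVP in the gas phase.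

What does the dispersion term contribute? Here, at B3LYP-D3(BJ)/def2-SVP, in electronic energy, the D3(BJ) dispersion term lowers the barrier, counted from the separated molecules, by 8.2 kcal/mol. Leaving that term out and keeping the basis set yields a 29.4 kcal/mol barrier in electronic energy above the separated molecules at B3LYP/def2-SVP//B3LYP-D3(BJ)/def2-SVP in the gas phase.

Next, the other small basis set. With the dispersion term kept, the result on the same geometries is a 20.4 kcal/mol barrier in electronic energy above the separated molecules at B3LYP-D3(BJ)/6-31G(d)//B3LYP-D3(BJ)/def2-SVP in the gas phase; in electronic energy in the gas phase, the change from B3LYP-D3(BJ)/def2-SVP to B3LYP-D3(BJ)/6-31G(d)//B3LYP-D3(BJ)/def2-SVP moves the barrier, counted from the separated molecules, by 0.7 kcal/mol, which counts as about the same. With the term left out, one obtains a 28.6 kcal/mol barrier in electronic energy above the separated molecules at B3LYP/6-31G(d)//B3LYP-D3(BJ)/def2-SVP in the gas phase; in electronic energy in the gas phase, the change from B3LYP-D3(BJ)/def2-SVP to B3LYP/6-31G(d)//B3LYP-D3(BJ)/def2-SVP raises the barrier, counted from the separated molecules, by 7.5 kcal/mol.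

Then the triple-zeta basis set: in electronic energy in the gas phase, the change from B3LYP-D3(BJ)/def2-SVP to B3LYP-D3(BJ)/def2-TZVP//B3LYP-D3(BJ)/def2-SVP raises the barrier, counted from the separated molecules, by 4.3 kcal/mol. The reaction energy there is a -21.7 kcal/mol reaction energy in electronic energy between the separate, relaxed molecules of the two sides at B3LYP-D3(BJ)/def2-TZVP//B3LYP-D3(BJ)/def2-SVP in the gas phase.

What remains is the one level built on a different functional: in electronic energy in the gas phase, the change from B3LYP-D3(BJ)/def2-SVP to M06-2X/6-31G(d)//B3LYP-D3(BJ)/def2-SVP raises the barrier, counted from the separated molecules, by 3.5 kcal/mol.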